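`C[C:3]([CH3:4])=[CH:5]/[CH:8]=[N:2]/C1CC1>>C[C:3](=[CH2:4])/[CH:5]=[CH:8]\[NH:2]C1CC1`

`C[C:3]([CH3:4])=[CH:5]/[CH:8]=[N:2]/C(F)(F)F>>C[C:3](=[CH2:4])/[CH:5]=[CH:8]\[NH:2]C(F)(F)F`

The pair shown is made of two reactions of a single class: each time, from left to right as drawn, a [1,5] sigmatropic shift of hydrogen from a methyl group, cis to the imine carbon and facing the lone pair of nitrogen, to the nitrogen of a 1-azadiene, giving a dienamine.

Both reactions share one chain of five heavy atoms, C4, C3, C5, C8 and N2, and in both the hydrogen H4 changes its partner. On the left-hand side of the cyclopropyl member and of the trifluoromethyl member stands an azadiene: C4 is a methyl carbon holding H4, C3 is double-bonded to C5, C5 is single-bonded to C8, and C8 is double-bonded to N2. On the right-hand side of each stands a dienamine: C4 is a methylene end, and N2 holds the former H4. Comparing the two sides, H4-N2 is a new bond and H4-C4 is lost. C4-C3 rises to a double bond, and so does C5-C8. C3-C5 drops to a single bond, and so does C8-N2. The one group that differs is the substituent on nitrogen. The cyclopropyl member carries a three-membered carbon ring there, joined through one ring carbon; the trifluoromethyl member carries a carbon with three fluorine atoms. On both sides of both reactions this group is bonded straight to N2, itself one end of both H4-N2 and C8-N2.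

Lower means more negative or less positive, and a lower member is named only where the two differ by more than 1.0 kcal/mol; the four reaction energies are electronic energies, computed at B3LYP-D3(BJ)/def2-SVP; the four numbers rest on the structures optimised in the gas phase; both reaction energies are defined alike: the difference between the reactant and the product, each at its lowest located minimum, with the left-hand side subtracted. In the gas phase, 6.0 kcal/mol is computed as the reaction energy of the cyclopropyl member, 4.7 kcal/mol as that of the trifluoromethyl member; the two differ by 1.3 kcal/mol, with the trifluoromethyl member the lower. The cyclopropyl member's reaction energy in a conductor-like polarizable continuum model of acetonitrile amounts to 6.7 kcal/mol, the trifluoromethyl member's to 6.4 kcal/mol; with a difference of 0.3 kcal/mol no lower member is named. The difference, the trifluoromethyl member's reaction energy less the cyclopropyl member's, is what a formal exchange would cost or give: the trifluoromethyl member's reaction forwards together with the cyclopropyl member's backwards. On going from the gas phase to the conductor-like model of acetonitrile the reaction energy of the cyclopropyl member shifts by +0.7 kcal/mol, the one of the trifluoromethyl member by +1.7 kcal/mol; the difference between the two changes by 1.0 kcal/mol, from -1.3 kcal/mol to -0.3 kcal/mol. For this class the count runs over 146 pairs, which draw on 120 reactions: the median sizes are 0.7 kcal/mol for the shift of a reaction energy and 0.9 kcal/mol for the change of a difference; in eight pairs out of ten the change stays at 1.9 kcal/mol or less; a lower member can be named in the gas phase in 95 pairs: in the conductor-like model of acetonitrile the same member is lower in 87, the other in none, and the call is too close in 8; the pairs counted for the class include this pair. For one more pair from the class, the difference in the gas phase is kept as the estimate in the conductor-like model of acetonitrile, with 1.9 kcal/mol either way covering eight cases out of ten; the lower member stays the lower in 87 of 95 pairs that can be ranked; here the difference is no steadier than a single reaction energy, whose median shift is 0.7 kcal/mol against 0.9 kcal/mol; the accuracy of the continuum model is not what these counts test. This pair's own difference changes by 1.0 kcal/mol between the two settings, within the rule's 1.9 kcal/mol; the ranking that can be given in the gas phase, with the trifluoromethyl member lower, is too close to call in the conductor-like model of acetonitrile.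

How often such an estimate holds was counted on some computed cases of the class; for further cases it may hold less often.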